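What does it cost to run the step below, and where does it end? The step as drawn is `COC(=O)C[C:2](=[CH2:7])[CH2:3][Se@@:9](C)=[O:5]>>COC(=O)C[C:2]([CH2:7][O:5][Se:9]C)=[CH2:3]`.

As drawn, from left to right, this step is a [2,3]-sigmatropic rearrangement of an allylic sulfoxide or selenoxide (the Mislow-Evans type).

On the left, C3 carries Se9, and Se9 also bears a methyl group and the oxygen O5. C3 is joined to C2, and C2 has a double bond to the methylene end C7. The ester group stands on the side arm at C2, next to the reacting atoms. On the right, O5 sits on C7 and still holds Se9. So C7-O5 forms and C3-Se9 breaks. C2-C3 rises to a double bond, C7-C2 drops to a single bond, and Se9-O5 drops to a single bond. At the transition state C7, C2, C3, Se9 and O5 form a ring of five atoms.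

How stretched are the two key bonds at that point? The reactant has a C3-Se9 distance of 2.04 Å at the reactant end of the path, and the product has a C7-O5 distance of 1.43 Å at the product end of the path. The saddle point shows lengths of 2.11 Å for C7-O5 and 2.51 Å for C3-Se9 at the transition state.

How far has each bond come? Bond orders are Wiberg bond orders in the IAO basis and charges are IAO charges, at B3LYP-D3(BJ)/def2-SVP. Here C7-O5 stands at 35% of its change in bond order at the transition state, and C3-Se9 stands at 48% of its change in bond order. The link between selenium and oxygen, drawn double on the left, shows a bond order of 1.15 for Se9-O5. Where does this point lie between the two ends? The transition state is central, and along the path the bonds change in one stage.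

What happens to the charge on selenium as its carbon partner leaves? The calculation sets Se9 with a charge of 1.09 e at the reactant end of the path beside Se9 with a charge of 0.77 e at the transition state.

Now the cost. The setting, unless another is named: electronic energy, ωB97M-V/def2-TZVP//B3LYP-D3(BJ)/def2-SVP, the gas phase, with a barrier measured from the reactant at its lowest located minimum. How much does the answer depend on the method? Keeping the structures of the saddle point and of the minima on both sides as B3LYP-D3(BJ)/def2-SVP gave them, the barrier in electronic energy above the reactant at its lowest located minimum in the gas phase is 10.0 kcal/mol at B3LYP-D3(BJ)/def2-SVP, 12.2 kcal/mol at B3LYP-D3(BJ)/def2-TZVP, 18.3 kcal/mol at M06-2X/def2-TZVP, 15.1 kcal/mol at PBE0-D3(BJ)/def2-TZVP and 18.1 kcal/mol at ωB97M-V/def2-TZVP.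

And with a solvent model around the molecule? Going from the gas phase to the SMD (solvation model based on density) continuum model of acetonitrile at B3LYP-D3(BJ)/def2-SVP, in electronic energy, raises the barrier, counted from the reactant at its lowest located minimum, by 2.1 kcal/mol.

The step ends with a -13.1 kcal/mol reaction energy between the reactant and the product, each at its lowest located minimum, in electronic energy at ωB97M-V/def2-TZVP//B3LYP-D3(BJ)/def2-SVP in the gas phase.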